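`c1(Cl)cccc(Cl)c1Cc1s[cH:4][c:6]([C:7](=[O:3])[NH:9][c:8]2[cH:5]cc(OC)nc2)[n:2]1`

The moving part is the C7-N9 link, where the carbonyl carbon on the thiazole ring meets the nitrogen on the pyridine ring: `c1(Cl)cccc(Cl)c1Cc1s[cH:4][c:6]([C:7](=[O:3])[NH:9][c:8]2[cH:5]cc(OC)nc2)[n:2]1`. The motion is a rotation around the bond from carbon to nitrogen in an N-aryl amide. N9 carries H9 and the ring carbon C8, and O3 sits on C7, while a chlorinated benzyl group hangs off the far side of the thiazole and a methoxy group off the pyridine. The source of both energies and geometries is a neural network potential, OrbMol v2.

The forecaster took the start for the unfavoured amide geometry, with H9 on the side of O3 and C8 pushed towards the thiazole ring, where the two rings had to crowd each other and twist out of plane. The end looked like the usual secondary amide arrangement, with C8 beside O3 and H9 reaching towards N2 in a weak contact that was judged worthwhile in the gas phase. The aryl ring there seemed free to lie almost flat, with its ring hydrogen near O3, and the end was therefore placed well below the start. The barrier was counted from that strained start, and the forecaster judged it smaller than for a typical amide rotation. The reasoning was that the nitrogen lone pair was already shared with the electron-poor aryl ring and the carbonyl with the thiazole, which together weakened the partial double bond in C7-N9. At the top, the lone pair on N9 was thought to lose its overlap with the carbonyl, leaving C7-N9 stretched and the nitrogen somewhat pyramidal.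

Gas-phase electronic energy is meant, measured from the first minimum, save where noted. The calculation shows a 16.4 kcal/mol barrier in electronic energy. The path was followed from a single starting conformer. Alongside it stands a barrier of 15.5 kcal/mol in free energy at 298 K, Grimme's treatment of low modes. The path also carries a barrier of 21.1 kcal/mol in electronic energy for the way back. On the barrier in electronic energy the forecaster gave 11.0 kcal/mol, which is 5.4 kcal/mol too low. Counted from the start, the final form is 4.7 kcal/mol lower in electronic energy, and the free energy of the step at 298 K comes to -5.3 kcal/mol. The forecast of -7.0 kcal/mol for the end minus the start in electronic energy ended up 2.3 kcal/mol too low. The potential approximates ωB97M-V with def2-TZVPD.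

Now the shape, atom by atom. In the first minimum H9 stands on the side of O3, and in the second minimum C8 does. The dihedral angle O3-C7-N9-H9 goes from about 0° in the first minimum to 67° at the saddle and to about 180° in the second minimum. In the first minimum the dihedral angle O3-C7-N9-C8 is about -160°, at the saddle point -59°, in the second minimum about 0°. At the transition state both groups on N9 lean toward O3, one on each face of the carbonyl plane. What does the axis itself do at the top? C7-N9 stands at 1.44 Å in the transition structure, against 1.37 Å in the first minimum and 1.36 Å in the second minimum. The guess for the axis at the saddle point, 1.43 Å, was 0.01 Å too short. The sum of the three bond angles at N9 reads about 335° in the transition structure, against 356° in the first minimum and 360° in the second minimum. Where does the amide hydrogen end up relative to the thiazole nitrogen? In the first minimum the contact H9···N2 is 3.9 Å, at the saddle point 3.5 Å, in the second minimum 2.2 Å. And the pyridine ring? The group joined through C8-N9 turns as well. The departure from flat about C8-N9 is about 60° in the first minimum, about 55° at the transition state and about 0° in the second minimum. The thiazole side comes next. The twist about C7-C6 (zero when flat) moves from about 25° through about 5° at the transition state to about 0°. C7-C6 passes from 1.49 Å through 1.48 Å in the transition state to 1.49 Å. Just one of the two paths over the top was computed.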